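The reactant is a formate ester of a secondary alcohol: the carbon that carries the ester oxygen also carries a methyl group and a propyl chain, and the formyl carbon holds a carbonyl oxygen.

`CCC[C@H:5]([CH3:4])[O:6][CH:3]=[O:9]>>CCC[CH:5]=[CH2:4].[O:6]=[CH:3][OH:9]`

On the product side stand a terminal alkene and formic acid. H4-O9 forms, while H4-C4 and C5-O6 break. The reacting atoms form a ring of six atoms at the transition state.

For the alkene and the acid, at the product end of the path the product molecules lie side by side in one complex.

The Wiberg bond orders (IAO basis, at B3LYP-D3(BJ)/def2-SVP) of the bonds that change, each at the reactant end of the path, at the transition state and at the product end: H4-O9 0.00, 0.35, 0.78; H4-C4 0.95, 0.49, 0.03; C5-O6 0.88, 0.30, 0.00; C4-C5 1.02, 1.36, 1.92; O6-C3 1.14, 1.50, 1.80; C3-O9 1.81, 1.45, 1.15.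

C5-O6 joins the secondary carbon to the ester oxygen, and H4-O9 joins the methyl hydrogen to the carbonyl oxygen. In the calculation, of the bonds that form or break, C5-O6, which breaks, has come furthest at the transition state, 66% of its change in bond order, and H4-O9, which forms, least, 44%.

In e, and once more in the order reactant end of the path, transition state, product end, the named atoms bear these IAO charges, at B3LYP-D3(BJ)/def2-SVP: H4 0.15, 0.27, 0.35; C4 -0.40, -0.46, -0.32; C5 0.10, 0.12, -0.10; O6 -0.34, -0.49, -0.45; C3 0.40, 0.41, 0.41; O9 -0.44, -0.47, -0.46.

O6 is the ester oxygen, set between the secondary carbon C5 and the formyl carbon C3 in the drawing. By the computed charges, on the way to the transition state O6 has become more negative by 0.15 e: the largest such shift among the named atoms.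

H4 is a hydrogen of the methyl group next to the secondary carbon, and in the acid it sits on O9. Here among the named atoms H4 has become more positive by 0.12 e on the way to the transition state, more than any other.

Signs left aside, there is more charge on the named atoms at the transition state than at the reactant end of the path or at the product end.

The Wiberg orders of an atom's own changing bonds, summed at the reactant end of the path, then at the transition state, then at the product end: O6 (C5-O6 and O6-C3): 2.02, 1.80, 1.80, with a value at the transition state that is neither its lowest nor its highest by as much as 0.10; H4 (H4-O9 and H4-C4): 0.95, 0.84, 0.81, with a value at the transition state that is neither its lowest nor its highest by as much as 0.10.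

For the passage of H4 and the release of the formate group in the same step, the calculation gives a 50.2 kcal/mol barrier in electronic energy above the reactant at its lowest located minimum at ωB97M-V/def2-TZVP//B3LYP-D3(BJ)/def2-SVP in the gas phase.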